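The case pairs `C=[O+]/C(N)=C/[O-]` with methane, `C`, and the drawn structures already say a good deal about where the chemistry sits. In the labelled form `N/[C:5](=C\[O-])[O+]=[CH2:7]`, C5 carries an amino group, is joined by a double bond to a carbon that bears a negatively charged oxygen, and is singly bonded to an oxygen that carries the positive formal charge. That oxygen is in turn joined by a double bond to C7, a terminal methylene carbon. C5, the charged oxygen and C7 thus make a three-atom unit with a reacting carbon at each end. Methane, written `[CH4:2]`, supplies only C2 and one of its hydrogens, H2.

The product `N[CH:5](C=O)O[CH2:7][CH3:2]` shows what has to happen. C5-H2 forms, C7-C2 forms, and C2-H2 breaks. The methyl group ends on C7 as part of an ethoxy group. The hydrogen ends on C5, which is now saturated. The former enolate arm is drawn as an aldehyde. The five reacting atoms, C5, the bridging oxygen, C7, C2 and H2, close a ring of five in the transition state.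

Three matters are left open by the drawings. Where on the path does the transition state lie? Do the three bond changes come in one stage or in several? How high is the barrier?

Two conventions apply throughout: the level is B3LYP-D3(BJ)/def2-SVP in the gas phase and the energies are given in electronic energy, unless something else is named; a barrier is counted from the complex of the two partners; and the bond orders are of Wiberg's kind, in the IAO basis.

The path is followed from the reactant end, and the quantities to inspect there are the two contacts of methane with the three-atom unit and the bond within methane itself. The calculation gives the following starting position: 1% into the stretch of the path in which the bonds change, the electronic energy at B3LYP-D3(BJ)/def2-SVP in the gas phase stands at 12.0 kcal/mol above the complex of the two partners; C5-H2 is 2.02 Å long (bond order 0.05), C7-C2 is 2.63 Å long (0.05), C2-H2 is 1.10 Å long (0.92).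

As for the location of the saddle point, the calculation finds that the transition state comes at 45% of the stretch of the path in which the bonds change. On the character of that point, judged by how far the bond changes have come, the transition state is central. The next question is how the two new bonds stand relative to each other there, and the calculation finds that C5-H2 and C7-C2 are about equally far along at the transition state. For the hydrogen in transit between its two carbons, at the transition state, C2-H2 and C5-H2 are about equally far along. Regarding the course of the whole path, along the path the bonds change in one stage.

Beyond the saddle point the same three distances are worth a second inspection, with attention to what remains of the link between C2 and H2 and to the separation of C7 and C2. In the calculation, 73% into the stretch of the path in which the bonds change, the electronic energy at B3LYP-D3(BJ)/def2-SVP in the gas phase stands at 4.9 kcal/mol above the complex of the two partners; C5-H2 is 1.10 Å long (bond order 0.82), C7-C2 is 2.09 Å long (0.84), C2-H2 is 1.83 Å long (0.07).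

What remains is the height of the saddle point. For the path's own level the calculation gives a 30.5 kcal/mol barrier in electronic energy above the complex of the two partners at B3LYP-D3(BJ)/def2-SVP in the gas phase. A single-point evaluation on the same geometries gives a 25.7 kcal/mol barrier in electronic energy above the complex of the two partners at ωB97M-V/def2-TZVP//B3LYP-D3(BJ)/def2-SVP in the gas phase.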